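`CCOc1cc[c:1](-[c:5]2[n:3][o:4][c:7](=O)[o:2]2)cc1>>CCOc1cc[c:1]([N:3]=[C:5]=[O:2])cc1.O=[C:7]=[O:4]`

`O=[c:7]1[o:4][n:3][c:5](-[c:1]2ccc(C(F)F)cc2)[o:2]1>>O=[C:7]=[O:4].FC(F)c1cc[c:1]([N:3]=[C:5]=[O:2])cc1`

One class holds both reactions shown: taken from left to right as drawn, either one is a loss of carbon dioxide from a dioxazolone to an isocyanate (the Lossen type).

The same labelled atoms and the same bond changes serve both the ethoxy member and the difluoromethyl member. On the left-hand side of each stands one molecule: a five-membered dioxazolone ring attached through a ring carbon to a benzene ring. In the dioxazolone, C5 is joined to C1 of the benzene ring, to N3 and to O2; N3 is joined to O4; and C7, the carbonyl carbon, stands between O4 and O2. On the right-hand side of each stand two molecules. One is an aryl isocyanate, in which N3 stands on C1 and C5 lies between N3 and O2. The other is carbon dioxide, made up of C7, O4 and the carbonyl oxygen.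

The right-hand side has one bond that the left-hand side lacks: C1-N3 forms. Three bonds are gone: C1-C5 breaks, N3-O4 breaks and C7-O2 breaks. C5-O2 rises to a double bond, and O4-C7 rises to a double bond.

The one group changed from one member to the other is the substituent on the benzene ring: the ethoxy group in the ethoxy member, the difluoromethyl group in the difluoromethyl member. On both sides of each reaction it stands on the ring carbon opposite C1. It sits on no atom whose bonds change and next to none: two ring atoms lie between it and C1, whichever way round the ring one counts.

Reaction energies are ranked with their signs, the more negative being the lower, and not ranked at 1.0 kcal/mol or less apart; the same structures, those optimised in the gas phase, are used in both media; the reaction energies compared are electronic ones, from the single level B3LYP-D3(BJ)/def2-SVP; a reaction energy is, for both members, the difference between the separate, relaxed molecules of the two sides, left-hand side subtracted from right-hand side.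

In the gas phase, -39.6 kcal/mol is computed as the reaction energy of the ethoxy member, -41.7 kcal/mol as that of the difluoromethyl member; the difference comes to 2.1 kcal/mol, and the lower value belongs to the difluoromethyl member.

For the reaction energy in a conductor-like polarizable continuum model of acetonitrile the calculation returns -38.5 kcal/mol for the ethoxy member and -40.7 kcal/mol for the difluoromethyl member: the difluoromethyl member is lower in reaction energy by 2.2 kcal/mol.

On paper, the difluoromethyl member's reaction forwards and the ethoxy member's backwards add up to an exchange, whose energy is the difluoromethyl member's reaction energy less the ethoxy member's.

Between the gas phase and the conductor-like model of acetonitrile the shifts in reaction energy are +1.1 kcal/mol for the ethoxy member, +1.0 kcal/mol for the difluoromethyl member; the difference reads -2.1 kcal/mol in the gas phase and -2.2 kcal/mol in the conductor-like model of acetonitrile and so changes by 0.1 kcal/mol.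

Within the class (269 counted pairs from 190 reactions), by size, reaction energies shift by 1.1 kcal/mol in the median and differences change by 0.2 kcal/mol; eight in ten differences change by no more than 0.5 kcal/mol; for the 104 pairs that can be ranked in the gas phase, the ranking in the conductor-like model of acetonitrile is the same in 96, reversed in none and too close to call in 8; this pair is part of that count.

On a further pair from this class, the difference in the gas phase serves as the estimate in the conductor-like model of acetonitrile, to within 0.5 kcal/mol eight times out of ten; of the 104 ranked pairs the ranking survives in 96; one reaction energy alone shifts by 1.1 kcal/mol in the median, at least double the 0.2 kcal/mol of a difference; the counts compare one setting with the other and give no verdict on the continuum model.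

For this pair the rule is off by 0.1 kcal/mol, a miss within the 0.5 kcal/mol that covers eight pairs in ten; in the gas phase as in the conductor-like model of acetonitrile, the lower reaction energy belongs to the difluoromethyl member.

How often such an estimate holds was counted on some computed cases of the class; for further cases it may hold less often.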